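A: How high is the barrier for this molecule?

B: Start with the drawing: `[F:10][c:3]1[c:4](-[c:9]2[c:5](c(nc([c:2]2[C:1]#N)Sc2ccc(cc2)NC(=O)C)N)[C:7]#N)[c:6]([F:8])ccc1`.

A: Where will our numbers come from?

B: The neural network potential OrbMol v2 supplied the energies and geometries.

A: Then read the structure to me. What is joined to what?

B: A pyridine ring carries a fluorinated phenyl ring at C9, and the single bond C9-C4 joins them. The ring nitrogen lies across the pyridine ring from C9. Beside that nitrogen sit an amino group and a sulfur bridge, and the bridge leads to a second phenyl ring bearing an acetamide group. That whole arm stays on the far side of the pyridine ring, away from the moving bond.

A: What kind of motion is this?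

B: The motion is a biaryl-type turn through the plane.

A: Which groups stand on either side of the bond?

B: Around C9-C4, C5 bears a cyano group, C2 bears a cyano group, C3 bears a fluorine and C6 bears a fluorine.

A: What does the drawing leave open?

B: How far the bond turns, which atoms meet in passing, and what the ring frame does along the way.

A: Which neighbours meet as the rings go through?

B: In the flat form C5 lines up with C6, and C2 with C3.

A: How far does the bond turn?

B: The twist about C9-C4 goes from about 60° in the first minimum to 5° at the saddle point and to about 70° in the second minimum. At the saddle point the torsion angle C5-C9-C4-C3 comes to 178°.

A: How reliable is the method behind these geometries?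

B: The potential imitates ωB97M-V/def2-TZVPD.

A: How near do the groups come on the first edge?

B: Where C5 passes C6, the nearest approach is C7···F8 at 2.36 Å.

A: And on the other edge?

B: At the saddle point, where C2 meets C3, C1···F10 is down to 2.38 Å.

A: Does the frame respond?

B: At the transition state the angle C5-C9-C4 comes to 123°; it is 120° in the first minimum and 120° in the second minimum. C9-C4 passes from 1.48 Å in the first minimum to 1.49 Å in the transition structure and to 1.48 Å in the second minimum.

A: Now the energies, and my first question. What scale are we on?

B: Barriers count from the starting minimum, in gas-phase electronic energy.

A: What does the passage cost?

B: The turn costs a climb of 29.4 kcal/mol to the saddle point.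

B: The barrier rests on a single initial conformer.

A: Where does the molecule finish?

B: The end lies at 0.4 kcal/mol against the start, which counts as level.

A: What about going round the other way?

B: A turn in the opposite sense is equivalent in the drawing, as one ring is symmetric about the axis, and was not computed.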